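`CO[C:9]1=[CH:1][CH:7]=[CH:4][C@@H:5]1[SiH3:2]>>CO[C:9]1([SiH3:2])[CH:1]=[CH:7][CH:4]=[CH:5]1`

`N#Cc1ccc([C:9]2=[CH:1][CH:7]=[CH:4][C@@H:5]2[SiH3:2])cc1>>N#Cc1ccc([C:9]2([SiH3:2])[CH:1]=[CH:7][CH:4]=[CH:5]2)cc1`

The pair shown is made of two reactions of a single class: from left to right as drawn, a [1,5]-sigmatropic shift of a silyl group around a cyclopentadiene ring each time.

The methoxy member and the 4-cyanophenyl member share one core: a five-membered carbon ring on both sides of the arrow, with a silyl group attached to it. On the left-hand side of each, C5 is the ring carbon that holds one hydrogen and the silicon atom Si2. Reading from left to right, Si2-C9 forms and Si2-C5 breaks. C5-C4 rises to a double bond, and so does C1-C7. C9-C1 drops to a single bond, and so does C7-C4. All of this is the same in both members.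

The one group that changes from member to member stands on C9: a methoxy group, joined through its oxygen, in the methoxy member, and a 4-cyanophenyl group, joined through a benzene ring carbon, in the 4-cyanophenyl member. The group therefore stands directly on an atom whose bonds change. On the left-hand side, its carbon is doubly bonded in the ring and next to C5, the carbon that holds Si2. On the right-hand side, the group shares C9 with Si2, on the one ring carbon with four single bonds.

Structures are not part of the comparison: reactants and products are the gas-phase ones in both media; reaction energies are ranked with their signs, the more negative being the lower, and not ranked at 1.0 kcal/mol or less apart; only the medium changes; the reaction energies stay electronic and at B3LYP-D3(BJ)/def2-SVP; for both members the reaction energy is taken between the reactant and the product, each at its lowest located minimum, right-hand side less left-hand side.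

The reaction energies in the gas phase are 14.8 kcal/mol (the methoxy member) and 7.9 kcal/mol (the 4-cyanophenyl member), so that the 4-cyanophenyl member lies 6.9 kcal/mol lower.

For the reaction energy in a conductor-like polarizable continuum model of acetonitrile the calculation returns 14.8 kcal/mol for the methoxy member and 8.3 kcal/mol for the 4-cyanophenyl member, so that the 4-cyanophenyl member lies 6.5 kcal/mol lower.

On paper, the 4-cyanophenyl member's reaction forwards and the methoxy member's backwards add up to an exchange, whose energy is the 4-cyanophenyl member's reaction energy less the methoxy member's.

As the medium changes, the methoxy member's reaction energy shifts by 0.0 kcal/mol, the 4-cyanophenyl member's by +0.4 kcal/mol; with its sign, the difference is -6.9 kcal/mol before and -6.5 kcal/mol after the change, 0.4 kcal/mol apart.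

For 127 pairs from 106 reactions of the class, this change of medium shifts a reaction energy by 0.2 kcal/mol and the difference within a pair by 0.4 kcal/mol, median sizes; in eight pairs out of ten the difference changes by at most 0.6 kcal/mol; a lower member is named in the gas phase in 108 pairs; in the conductor-like model of acetonitrile that member stays lower in 104, gives way in none, and the call is too close in 4; this pair was itself counted.

If a further pair from the class is to be judged, carry the difference in the gas phase over unchanged; eight times out of ten the difference in the conductor-like model of acetonitrile lies within 0.6 kcal/mol of that; the lower member stays the lower in 104 of 108 pairs that can be ranked; here the difference is no steadier than a single reaction energy, whose median shift is 0.2 kcal/mol against 0.4 kcal/mol; what is measured is the change of medium, not the error of the continuum model.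

The rule, applied to this pair, misses by 0.4 kcal/mol, within the 0.6 kcal/mol allowed; and the 4-cyanophenyl member keeps the lower reaction energy from the gas phase to the conductor-like model of acetonitrile.

How often such an estimate holds was counted on some computed cases of the class; for further cases it may hold less often.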